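Let us stand at the reactant end of the path and simply look at the molecule. You have `CC(=O)[C@@H:2]1[NH:9][CH2:7]1`, a ring of three atoms made of C2, N9 and C7. C2 carries the acetyl group and the hydrogen H2. C7 is a methylene carbon, and N9 bears a hydrogen of its own.

Now look at what comes out, `CC([O-])=[C+:2][NH:9][CH3:7]`. What has become of the ring? It is open. C7 is now a methyl carbon on N9, and C2 has no hydrogen any more. Read the bookkeeping off the two drawings. C2-H2 breaks. C7-H2 forms. C2-C7 breaks, and that opens the ring. So H2 moves from one ring carbon to its neighbour, and the very bond between these two carbons is given up in the same step. The three reacting atoms, C2, H2 and C7, make a triangle of their own at the transition state.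

That leaves you with questions. Where on the path does the transition state lie? How far have the two bonds to H2 come there? How high is the climb? Does the path run through in one go, or does it pause?

Two conventions, then we walk. On the language for bonds, bond orders are Wiberg bond orders in the IAO basis. On the energies, what follows is electronic energy at B3LYP-D3(BJ)/def2-SVP in the gas phase wherever nothing else is named, with each barrier counted from the minimum at the reactant end of the path.

Take a point close to the start of the stretch and look at the triangle, asking where H2 sits and how long the ring bond is. The calculation gives a clear snapshot: 1% into the stretch of the path in which the bonds change, the electronic energy at B3LYP-D3(BJ)/def2-SVP in the gas phase stands at 36.0 kcal/mol above the minimum at the reactant end of the path; C7-H2 is 1.91 Å long (bond order 0.02), C2-H2 is 1.10 Å long (0.91), C2-C7 is 1.72 Å long (0.84).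

What do you watch next? Keep your eye on H2 and its two distances, one to C2 and one to C7, and on the carbon-carbon bond of the ring beside them. Go on to the middle of the stretch and put the same three questions to the molecule. There the calculation finds that 50% into that stretch the energy stands at 79.3 kcal/mol; C7-H2 is 1.17 Å long (bond order 0.71), C2-H2 is 1.58 Å long (0.21), C2-C7 is 1.88 Å long (0.35).

Where is the top? By the calculation, the transition state comes at 48% of the stretch of the path in which the bonds change. And how is that position to be judged? Counting along the bonds themselves, judged by how far the bond changes have come, the transition state is late.

What about the hydrogen's two bonds at the top? The calculation says that C2-H2 and C7-H2 are about equally far along at the transition state.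

Is there a pause anywhere on the way? As for the shape of the profile, the path runs in one stage.

Now the height. For this hydrogen shift with ring opening the calculation gives a 79.3 kcal/mol barrier in electronic energy above the minimum at the reactant end of the path at B3LYP-D3(BJ)/def2-SVP in the gas phase. A second energy on the same geometries gives a 77.6 kcal/mol barrier in electronic energy above the minimum at the reactant end of the path at ωB97M-V/def2-TZVP//B3LYP-D3(BJ)/def2-SVP in the gas phase.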